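Look first at what sits on the atoms that matter in `CCOC(=O)[C@H:2]1[CH2:6][C:5](c2ccccc2)=[N:4]1>>CCOC(=O)/[CH:2]=[N:4]/[C:5](c1ccccc1)=[CH2:6]`. On the left you have a four-membered ring of C2, N4, C5 and C6. C2 carries the ester group and one hydrogen. C5 carries the phenyl group and is drawn double to N4. C6 is a methylene carbon linking C5 to C2, with nothing on it but its two hydrogens. What about the right-hand side? The ring is gone: C2 still holds its ester group, C5 still holds its phenyl group, and C6 has become a methylene end.

The step drawn here, read from left to right, is a four-electron ring opening of a 1-azetine.

Which bonds have to change? One bond breaks, and that is C6-C2. N4-C2 rises to a double bond. C6-C5 rises to a double bond as well. C5-N4 drops to a single bond. You can read all of this from the drawing, but the drawing gives you no energy.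

The saddle point and the minima on both sides were optimised at B3LYP-D3(BJ)/def2-SVP, and each other level you meet here is a single point on those geometries. The saddle point is s-trans: the non-reacting carbonyl group on C2 has its oxygen on the side of its bond to C2 away from the forming double bond N4-C2. How high does this saddle point lie above the ring? And how far does that number differ from one level to the next?

Now we need an energy scale. What follows is electronic energy at B3LYP-D3(BJ)/def2-SVP in the gas phase wherever nothing else is named, with each barrier counted from the reactant at its lowest located minimum.

Begin with a change of basis set alone. Going from B3LYP-D3(BJ)/def2-SVP to B3LYP-D3(BJ)/def2-TZVP//B3LYP-D3(BJ)/def2-SVP, in electronic energy in the gas phase, lowers the barrier, counted from the reactant at its lowest located minimum, by 1.4 kcal/mol. Now change the functional and keep the basis set. Going from B3LYP-D3(BJ)/def2-SVP to PBE0-D3(BJ)/def2-SVP//B3LYP-D3(BJ)/def2-SVP, in electronic energy in the gas phase, raises the barrier, counted from the reactant at its lowest located minimum, by 3.4 kcal/mol. The third level has a functional and a basis set of its own. Going from B3LYP-D3(BJ)/def2-SVP to ωB97X-D/6-311+G(d,p)//B3LYP-D3(BJ)/def2-SVP, in electronic energy in the gas phase, raises the barrier, counted from the reactant at its lowest located minimum, by 4.8 kcal/mol.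

And the barriers themselves? The barrier in electronic energy above the reactant at its lowest located minimum in the gas phase, always with the saddle point and the minima on both sides as optimised at B3LYP-D3(BJ)/def2-SVP, comes to 33.7 kcal/mol at B3LYP-D3(BJ)/def2-SVP, 32.4 kcal/mol at B3LYP-D3(BJ)/def2-TZVP, 37.2 kcal/mol at PBE0-D3(BJ)/def2-SVP and 38.5 kcal/mol at ωB97X-D/6-311+G(d,p).

Now turn to the two ends of the path, the ring against the open chain. What separates them at each level? Your starting point is a reaction energy in electronic energy between the separate, relaxed molecules of the two sides at B3LYP-D3(BJ)/def2-SVP in the gas phase that comes to -1.6 kcal/mol. Next in the same order comes a reaction energy in electronic energy between the separate, relaxed molecules of the two sides at B3LYP-D3(BJ)/def2-TZVP//B3LYP-D3(BJ)/def2-SVP in the gas phase that comes to -2.8 kcal/mol. Then you have a reaction energy in electronic energy between the separate, relaxed molecules of the two sides at PBE0-D3(BJ)/def2-SVP//B3LYP-D3(BJ)/def2-SVP in the gas phase that comes to 3.9 kcal/mol. The list closes with a reaction energy in electronic energy between the separate, relaxed molecules of the two sides at ωB97X-D/6-311+G(d,p)//B3LYP-D3(BJ)/def2-SVP in the gas phase that comes to 4.0 kcal/mol.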